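`COc1ccc([C:4](/[CH:9]=[CH:8]\[CH3:1])=[O:7])cc1>>COc1ccc(/[C:4](=[CH:9]/[CH:8]=[CH2:1])[OH:7])cc1`

`C1CCC([C:4](/[CH:9]=[CH:8]\[CH3:1])=[O:7])C1>>C1CCC(/[C:4](=[CH:9]/[CH:8]=[CH2:1])[OH:7])C1`

As drawn, from left to right, either reaction is a [1,5] sigmatropic shift of hydrogen from a methyl group, cis to the carbonyl group, to the oxygen of an enone or enal, giving a dienol.

The 4-methoxyphenyl member and the cyclopentyl member share one five-atom chain: the methyl carbon C1, the alkene carbons C8 and C9, the carbonyl carbon C4 and the carbonyl oxygen O7. In each reactant, an enone, C1 is singly bonded to C8, C8-C9 is the carbon-carbon double bond, C9 is singly bonded to C4, and C4-O7 is the carbonyl double bond. Hydrogen H1 sits on C1. In both reactions the H1-C1 bond breaks and the H1-O7 bond forms. C1-C8 rises to a double bond, and C9-C4 rises to a double bond. C8-C9 drops to a single bond, and C4-O7 drops to a single bond. The one group changed is the group on C4, which is the 4-methoxyphenyl group in the 4-methoxyphenyl member and the cyclopentyl group in the cyclopentyl member. It is bonded directly to C4, the atom next to O7, where H1 ends up. The 4-methoxyphenyl group is a benzene ring with a methoxy group para to its point of attachment; the cyclopentyl group is a saturated five-membered ring. Each product is a dienol, with a hydroxy group on C4 and a methylene end at C1.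

At 1.0 kcal/mol or less a gap counts as too close to call; either member's barrier starts from the reactant at its lowest located minimum; both kinds of energy are computed on one set of geometries, optimised at B3LYP-D3(BJ)/def2-SVP, with the harmonic frequencies from there; the level B3LYP-D3(BJ)/def2-SVP and the gas phase apply to every barrier here; zero-point-corrected means that the zero-point energy of the harmonic vibrations is added to the electronic energy. In electronic energy the calculation gives 27.6 kcal/mol for the 4-methoxyphenyl member and 30.1 kcal/mol for the cyclopentyl member; the gap is 2.5 kcal/mol, and the lower barrier is the 4-methoxyphenyl member's. In the zero-point-corrected energy, the 4-methoxyphenyl member has a barrier of 24.9 kcal/mol and the cyclopentyl member one of 27.4 kcal/mol; the 4-methoxyphenyl member's is the lower by 2.5 kcal/mol. The barriers move by -2.7 kcal/mol for the 4-methoxyphenyl member and by -2.7 kcal/mol for the cyclopentyl member between electronic energy and the zero-point-corrected energy: taken as the cyclopentyl member's barrier less the 4-methoxyphenyl member's, the gap is +2.5 kcal/mol before the change and after, the same to the tenth. Over 199 counted pairs, made of 138 reactions of this class, a gap moves by 0.1 kcal/mol in the median where a barrier moves by 2.7 kcal/mol (sizes alone), and by 0.1 kcal/mol or less in eight pairs of ten; of the 77 pairs whose gap is called in electronic energy, the order in the zero-point-corrected energy is the same in 73, the reverse in none and too close to call in 4; the class's count takes in this pair too. Where a further pair of the class comes in, the gap in electronic energy carries over to the zero-point-corrected energy as it is, within 0.1 kcal/mol in eight cases of ten; against a gap's 0.1 kcal/mol, a barrier's own median move is 2.7 kcal/mol: twice as much or more; these numbers leave aside how near the harmonic treatment comes to the truth. With 0.0 kcal/mol, the move of this pair's gap lies within the allowance of 0.1 kcal/mol; the order of the two holds, with the 4-methoxyphenyl member the lower in electronic energy as in the zero-point-corrected energy.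

How often such an estimate holds was counted on some computed cases of the class; for further cases it may hold less often.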